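`CS[C:7](=[S:1])[O:4][CH2:5]/[CH:3]=[CH:8]/c1cccc(Cl)c1`

The bond S1-C8 has to form and the bond O4-C5 has to break in the step `CS[C:7](=[S:1])[O:4][CH2:5]/[CH:3]=[CH:8]/c1cccc(Cl)c1>>CS[C:7]([S:1][C@H:8](c1cccc(Cl)c1)[CH:3]=[CH2:5])=[O:4]`. As drawn, from left to right, this step is a [3,3] rearrangement of an O-allylic thiono compound to the S-allylic thiolo compound, drawn as one step. The drawing shifts the double bonds as well: S1-C7 drops to a single bond, C7-O4 rises to a double bond, C5-C3 rises to a double bond and C3-C8 drops to a single bond. C7 carries the methylsulfanyl group on both sides of the arrow. C5 is the methylene end of the allyl chain, and C8, the carbon that receives S1, bears the chlorophenyl ring.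

Several questions are open. How far apart are S1 and C8 at the saddle point, and how much of O4-C5 remains there? Which of the two bonds has come further? Where between reactant and product does the transition state lie? How high is the barrier, and where does the step end?

At the transition state the reacting atoms form a ring of six atoms, in a boat shape. The optimised structure has S1-C8 at 2.71 Å and O4-C5 at 2.05 Å at the transition state. The two ends of the path supply the comparison: O4-C5 measuring 1.45 Å at the reactant end of the path and S1-C8 measuring 1.87 Å at the product end of the path. By bond order is meant the Wiberg bond order in the IAO basis, by charge the IAO charge, at B3LYP-D3(BJ)/def2-SVP. In these terms the saddle point has an S1-C8 bond order of 0.24 at the transition state and an O4-C5 bond order of 0.31. Around C7 the calculation finds a C7-O4 bond order of 1.49 and an S1-C7 bond order of 1.35. S1-C8 stands at 26% of its change in bond order, while O4-C5 stands at 65% of its change in bond order. Along the path S1-C8 lags behind O4-C5. The transition state is central, and the path has a single stage.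

What happens to the charge on the two heteroatoms as the ring reorganises? The reactant has O4 with a charge of -0.30 e at the reactant end of the path, and the saddle point has O4 with a charge of -0.40 e at the transition state. For the sulfur end, the reactant has S1 with a charge of -0.20 e at the reactant end of the path, and the saddle point has S1 with a charge of -0.21 e at the transition state.

With the geometry in hand, the energy remains. Here energies are given in free energy (harmonic, 1 M) at ωB97M-V/def2-TZVP//B3LYP-D3(BJ)/def2-SVP in the gas phase and a barrier is counted from the minimum at the reactant end of the path, unless something else is named. The climb comes out as a barrier of 29.5 kcal/mol in free energy (harmonic, 1 M) above the minimum at the reactant end of the path at ωB97M-V/def2-TZVP//B3LYP-D3(BJ)/def2-SVP in the gas phase. Where does the step end? The path closes with a reaction energy that comes to -6.9 kcal/mol in free energy (harmonic, 1 M) between the minima at the two ends of the path at ωB97M-V/def2-TZVP//B3LYP-D3(BJ)/def2-SVP in the gas phase.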